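`CC(=O)[CH:4]=[N+:5]=[N-:8].CCO[C:1]1=[CH:7]CCC1`

The acetyl group sits directly on C4, the carbon end of the diazo unit C4-N5-N8, and C4 also bears one hydrogen. The ethoxy group sits directly on C1, one end of the double bond C7-C1. C7 bears one hydrogen, and both alkene carbons belong to a ring of five carbons. The reaction as drawn is `CC(=O)[CH:4]=[N+:5]=[N-:8].CCO[C:1]1=[CH:7]CCC1>>CCO[C@@:1]12CCC[C@@H:7]1[C@H:4](C(C)=O)[N:5]=[N:8]2`. The step drawn here, read from left to right, is a 1,3-dipolar cycloaddition of a diazo compound to an alkene. C4-C7 and N8-C1 are the new bonds, while C4-N5 and C7-C1 each drop to a single bond. C1, C7, C4, N5 and N8 close a new five-membered ring, and the formal charges drawn on N5 and N8 are gone in the product. The path treated here has the carbonyl group on C4 s-trans.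

The forecaster reasoned that the ethoxy group would make C7 strongly nucleophilic and that the ketone would draw density from the dipole. It reasoned that this matched pairing would lower the barrier. The forecaster expected the C4-C7 bond to run ahead of N8-C1 in the transition state, and it thought this asynchrony would lower the barrier too. It expected some cost from the lost conjugation of the ethoxy oxygen and from the extra substitution at C1. The forecaster judged that the s-trans carbonyl group would stabilise the developing charge at C4 slightly less well. The forecaster expected a strongly favourable step from the exchange of two pi bonds for two sigma bonds. It expected the fused rings and the lost conjugation to trim that gain.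

For the height of the climb, unless the sentence names something else, read every energy as electronic energy at ωB97M-V/def2-TZVP on geometries from B3LYP-D3(BJ)/def2-SVP in the gas phase and every barrier as measured from the separated molecules. The calculation finds a barrier of 23.0 kcal/mol above the separated molecules, in electronic energy at ωB97M-V/def2-TZVP//B3LYP-D3(BJ)/def2-SVP in the gas phase. The blind forecast of 15.0 kcal/mol for the barrier in electronic energy above the separated molecules at ωB97M-V/def2-TZVP//B3LYP-D3(BJ)/def2-SVP in the gas phase proved 8.0 kcal/mol too low.

The same geometries can also be read with other methods. With the saddle point and the minima on both sides kept as optimised at B3LYP-D3(BJ)/def2-SVP, the barrier in electronic energy above the separated molecules in the gas phase comes to 18.2 kcal/mol at B3LYP-D3(BJ)/def2-SVP, 25.4 kcal/mol at M06-2X/def2-TZVP, 21.2 kcal/mol at PBE0-D3(BJ)/def2-TZVP, 21.6 kcal/mol at ωB97X-D/def2-SVP and 23.0 kcal/mol at ωB97M-V/def2-TZVP. In one comparison, from B3LYP-D3(BJ)/def2-SVP to PBE0-D3(BJ)/def2-TZVP//B3LYP-D3(BJ)/def2-SVP the barrier, counted from the separated molecules, rises by 3.0 kcal/mol; both barriers are in electronic energy in the gas phase. In a second, from B3LYP-D3(BJ)/def2-SVP to ωB97X-D/def2-SVP//B3LYP-D3(BJ)/def2-SVP the barrier, counted from the separated molecules, rises by 3.4 kcal/mol; both barriers are in electronic energy in the gas phase. In a third, from B3LYP-D3(BJ)/def2-SVP to M06-2X/def2-TZVP//B3LYP-D3(BJ)/def2-SVP the barrier, counted from the separated molecules, rises by 7.2 kcal/mol; both barriers are in electronic energy in the gas phase.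

Continuum media come last. At B3LYP-D3(BJ)/def2-SVP, in electronic energy, a conductor-like polarizable continuum model of acetonitrile in place of the gas phase raises the barrier, counted from the separated molecules, by 1.4 kcal/mol. Next, at B3LYP-D3(BJ)/def2-SVP, in electronic energy, the SMD (solvation model based on density) continuum model of acetonitrile in place of the gas phase moves the barrier, counted from the separated molecules, by 1.0 kcal/mol: the two values count as about the same. For the third medium, at B3LYP-D3(BJ)/def2-SVP, in electronic energy, a conductor-like polarizable continuum model of toluene in place of the gas phase moves the barrier, counted from the separated molecules, by 0.7 kcal/mol: the two values count as about the same. For the fourth, at B3LYP-D3(BJ)/def2-SVP, in electronic energy, the SMD (solvation model based on density) continuum model of toluene in place of the gas phase moves the barrier, counted from the separated molecules, by 0.9 kcal/mol: the two values count as about the same.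

That leaves the place where the step leads. The path closes with a reaction energy that comes to -28.4 kcal/mol between the minima at the two ends of the path, in electronic energy at ωB97M-V/def2-TZVP//B3LYP-D3(BJ)/def2-SVP in the gas phase. The same path also carries a reaction energy that comes to -19.8 kcal/mol between the minima at the two ends of the path, in electronic energy at B3LYP-D3(BJ)/def2-SVP in the gas phase. The separate molecules yield a reaction energy that comes to -30.5 kcal/mol between the separate, relaxed molecules of the two sides, in electronic energy at ωB97M-V/def2-TZVP//B3LYP-D3(BJ)/def2-SVP in the gas phase. The blind forecast of -30.0 kcal/mol for the reaction energy in electronic energy between the separate, relaxed molecules of the two sides at ωB97M-V/def2-TZVP//B3LYP-D3(BJ)/def2-SVP in the gas phase proved 0.5 kcal/mol too high, which counts as a hit.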